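The starting molecule `N[c:5]1[n:7][cH:9][o:8][cH:2]1` is a five-membered ring that holds one oxygen, O8, and one nitrogen, N7, with the carbon C9 between them. C9 bears a hydrogen. C5, the ring neighbour of N7, carries an amino group, and C2, which bears a hydrogen, links C5 to O8. In the product `N[C:5]([N+:7]#[CH:9])=[CH:2][O-:8]` the ring is open. One bond breaks, O8-C9, and no bond forms. As drawn, C9-N7 becomes a triple bond with a positive formal charge on N7, and O8 remains attached to C2 alone with a negative formal charge. The amino group stays on C5, which now stands between the charged nitrogen and the carbon that holds the oxide. The whole step is `N[c:5]1[n:7][cH:9][o:8][cH:2]1>>N[C:5]([N+:7]#[CH:9])=[CH:2][O-:8]`.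

The saddle point and the minima on both sides of it were optimised at B3LYP-D3(BJ)/def2-SVP in the gas phase; each other level enters as a single point on those geometries. Three questions are open. How high is the barrier for opening the ring? What does the dispersion term contribute to it? How does the number differ once the energy is taken at another level?

The convention comes before any energy: what follows is electronic energy at B3LYP-D3(BJ)/def2-SVP in the gas phase wherever nothing else is named, with each barrier counted from the minimum at the reactant end of the path.

The dispersion term is taken up at the start: at B3LYP-D3(BJ)/def2-SVP, in electronic energy, the D3(BJ) dispersion term moves the barrier, counted from the minimum at the reactant end of the path, by 0.4 kcal/mol, which counts as about the same. For the remaining level, with a different functional and a different basis set, the calculation finds that in electronic energy in the gas phase, the change from B3LYP-D3(BJ)/def2-SVP to ωB97M-V/def2-TZVP//B3LYP-D3(BJ)/def2-SVP raises the barrier, counted from the minimum at the reactant end of the path, by 6.7 kcal/mol.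

With the shifts told, the barriers themselves can be set side by side: on the geometries optimised at B3LYP-D3(BJ)/def2-SVP, the saddle point's and those of the minima on both sides, the barrier in electronic energy above the minimum at the reactant end of the path in the gas phase comes to 51.2 kcal/mol at B3LYP-D3(BJ)/def2-SVP, 51.6 kcal/mol at B3LYP/def2-SVP and 57.9 kcal/mol at ωB97M-V/def2-TZVP.

The reaction energies form a separate matter, taken in the same order of levels. How does the open, charge-separated product stand relative to the ring? The level of the geometries gives a 47.8 kcal/mol reaction energy in electronic energy between the minima at the two ends of the path at B3LYP-D3(BJ)/def2-SVP in the gas phase. Leaving out the dispersion term yields a 47.9 kcal/mol reaction energy in electronic energy between the minima at the two ends of the path at B3LYP/def2-SVP//B3LYP-D3(BJ)/def2-SVP in the gas phase. The single points at the third level yield a 55.7 kcal/mol reaction energy in electronic energy between the minima at the two ends of the path at ωB97M-V/def2-TZVP//B3LYP-D3(BJ)/def2-SVP in the gas phase.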